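`C[N+:3](=[CH2:9])[C-:2](C(=O)C(F)F)[C:8](C(F)F)=[O:6]`

Note to self, for when I come back to this one.

C9 is a methylene end on N3, and N3 also carries a methyl group and the formal plus charge. C2, next to N3, has the formal minus charge and two carbonyl groups, each with a difluoromethyl group on its carbonyl carbon. One of those carbonyl carbons is C8, and O6 is its oxygen. With labels on the reacting atoms: `C[N+:3](=[CH2:9])[C-:2](C(=O)C(F)F)[C:8](C(F)F)=[O:6]>>C[N:3]1[CH2:9][O:6][C:8](C(F)F)=[C:2]1C(=O)C(F)F`.

As drawn, from left to right, this step is a ring closure of an acyl azomethine ylide to a 4-oxazoline.

C9-O6 forms, joining the methylene end to the carbonyl oxygen, so N3, C9, O6, C8 and C2 make up a five-membered ring in the drawn product. N3-C9 drops to a single bond, C8-O6 drops to a single bond, and C2-C8 rises to a double bond. The formal charges are gone from the product as drawn. The saddle point is s-cis: the non-reacting carbonyl group on C2 has its oxygen on the same side of its bond to C2 as the forming double bond C2-C8.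

The saddle point and the minima on both sides were optimised at B3LYP-D3(BJ)/def2-SVP, and every other level here is a single point on those geometries. How high is the barrier at that level? What happens to the number at each of the others? For the energies, barriers are counted from the reactant at its lowest located minimum; unless something else is named they are given in electronic energy, in the gas phase, at B3LYP-D3(BJ)/def2-SVP.

First, a change of basis set: going from B3LYP-D3(BJ)/def2-SVP to B3LYP-D3(BJ)/6-31G(d)//B3LYP-D3(BJ)/def2-SVP, in electronic energy in the gas phase, moves the barrier, counted from the reactant at its lowest located minimum, by 0.9 kcal/mol, which counts as about the same. Next, a second change of basis set: going from B3LYP-D3(BJ)/def2-SVP to B3LYP-D3(BJ)/def2-TZVP//B3LYP-D3(BJ)/def2-SVP, in electronic energy in the gas phase, moves the barrier, counted from the reactant at its lowest located minimum, by 0.2 kcal/mol, which counts as about the same. Then a change of functional and basis set at once: going from B3LYP-D3(BJ)/def2-SVP to M06-2X/6-311+G(d,p)//B3LYP-D3(BJ)/def2-SVP, in electronic energy in the gas phase, raises the barrier, counted from the reactant at its lowest located minimum, by 2.3 kcal/mol.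

On the barriers themselves, the barrier in electronic energy above the reactant at its lowest located minimum in the gas phase, always with the saddle point and the minima on both sides as optimised at B3LYP-D3(BJ)/def2-SVP, comes to 3.1 kcal/mol at B3LYP-D3(BJ)/def2-SVP, 2.2 kcal/mol at B3LYP-D3(BJ)/6-31G(d), 2.9 kcal/mol at B3LYP-D3(BJ)/def2-TZVP and 5.4 kcal/mol at M06-2X/6-311+G(d,p).

What separates the two ends of the step, the open ylide and the ring? Starting with the level of the geometries, the calculation arrives at a reaction energy in electronic energy between the separate, relaxed molecules of the two sides at B3LYP-D3(BJ)/def2-SVP in the gas phase that comes to -6.1 kcal/mol. With the first change of basis set, the step has a reaction energy in electronic energy between the separate, relaxed molecules of the two sides at B3LYP-D3(BJ)/6-31G(d)//B3LYP-D3(BJ)/def2-SVP in the gas phase that comes to -7.4 kcal/mol. The second change of basis set brings a reaction energy in electronic energy between the separate, relaxed molecules of the two sides at B3LYP-D3(BJ)/def2-TZVP//B3LYP-D3(BJ)/def2-SVP in the gas phase that comes to -5.3 kcal/mol. Finally, the change of functional and basis set brings a reaction energy in electronic energy between the separate, relaxed molecules of the two sides at M06-2X/6-311+G(d,p)//B3LYP-D3(BJ)/def2-SVP in the gas phase that comes to -8.6 kcal/mol.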